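A pyrazole ring and a thiadiazole ring, joined through an amide, build compound P, `CC(Cc1n[n:6](C)[c:2]([C:4](=[O:7])[NH:1][c:5]2sc(C(F)(F)F)n[n:3]2)c1Cl)C`. Pyrazole carbon C2 carries the carbonyl carbon C4, and N1, which bears H1, links C4 to thiadiazole carbon C5. The pyrazole also holds a methyl group on N6, a chlorine on the other carbon beside C2, and a branched butyl chain further round. The thiadiazole carries a trifluoromethyl group, and its C5 lies between sulfur and N3.

A pyrazole ring and a benzene ring make up compound Q, `C1CN(S(c2cc([c:15](cc2)[NH:12][C:9](=[O:10])[c:11]2n(C)nc(c2)C(F)(F)F)[NH2:13])(=O)=O)CC1`. Pyrazole carbon C11 carries the carbonyl carbon C9, and N12, which bears H12, links C9 to benzene carbon C15. This pyrazole holds a methyl group on the nitrogen beside C11 and a trifluoromethyl group further round. On the benzene ring, an amino group bearing H13 stands beside C15, and a sulfonyl group opposite C15 leads to a pyrrolidine ring.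

The step, each time, is a rotation about the bond from carbon to nitrogen in an N-aryl amide. In both, a pyrazole carbon carries the carbonyl carbon, a methylated ring nitrogen stands beside that pyrazole carbon, and the amide nitrogen holds one hydrogen and one aromatic ring carbon. OrbMol v2 (a neural network potential) provided energies and coordinates. At the moving part, the nitrogen of P carries a thiadiazole ring and that of Q a benzene ring. The pyrazole carbon flanking C2 bears chlorine, whereas the one flanking C11 bears hydrogen. Compound Q alone has an amino group beside C15, with H13 placed to face O10. The molecules differ in more than the groups beside the axis. Far from either axis lie the butyl chain of P, the trifluoromethyl groups of both and the sulfonyl pyrrolidine of Q.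

The side of O7 of compound P is held by C5 before the turn and by H1 after the turn. Before the turn the torsion angle O7-C4-N1-H1 of compound P is about 180°, at the transition state 73°, after the turn about 10°, and the dihedral angle O7-C4-N1-C5 of compound P moves from about 0° through -66° in the transition state to about -160°. At the saddle point both groups on N1 of compound P lean toward O7, one on each face of the carbonyl plane. At the transition state C4-N1 of compound P comes to 1.44 Å; it is 1.37 Å before the turn and 1.38 Å after the turn; the sum of the three bond angles at N1 of compound P goes from 360° before the turn to about 345° at the saddle point and to 359° after the turn. At the saddle point the tilt about N1-C5, counted from flat, of compound P comes to about 30°; it is about 0° before the turn and about 10° after the turn. A turn about C2-C4 of compound P comes with the motion: the twist about C2-C4 (zero when flat) of compound P moves from about 15° through about 5° in the transition structure to about 45°. At the saddle point C4-C2 of compound P comes to 1.46 Å; it is 1.47 Å before the turn and 1.48 Å after the turn.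

The second molecule comes next. The side of O10 of compound Q is held by C15 before the turn and by H12 after the turn. Before the turn the torsion angle O10-C9-N12-H12 of compound Q is about -175°, at the saddle point 65°, after the turn about 5°, and before the turn the torsion angle O10-C9-N12-C15 of compound Q is about -5°, at the saddle point -56°, after the turn about -175°. At the saddle point C15 and H12 of compound Q straddle the carbonyl plane and lean toward O10. C9-N12 of compound Q is 1.36 Å before the turn, 1.44 Å in the transition state and 1.37 Å after the turn; the sum of the three bond angles at N12 of compound Q is 359° before the turn, about 330° in the transition state and 360° after the turn. The distance H13···O10 of compound Q is 2.0 Å before the turn, 2.2 Å at the saddle point and 3.4 Å after the turn. At the saddle point C9-C11 of compound Q comes to 1.46 Å; it is 1.48 Å before the turn and 1.49 Å after the turn, and at the saddle point C9-O10 of compound Q comes to 1.21 Å; it is 1.22 Å before the turn and 1.22 Å after the turn.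

OrbMol v2 imitates ωB97M-V/def2-TZVPD. The energies come from that same model at each stationary point. Gas-phase electronic energy is meant, measured from the starting minimum. The computation yields an 18.7 kcal/mol barrier for compound P and a barrier of 13.7 kcal/mol for compound Q. A single starting conformer stands behind each barrier. The second minimum of compound P sits 6.9 kcal/mol above the first, and the same path gives a return barrier of compound P of 11.8 kcal/mol. The step of compound Q ends 2.7 kcal/mol above its start, with 11.0 kcal/mol for the reverse step of compound Q alongside. Each molecule has a single computed saddle point here, and more may exist. Set side by side, the two saddle points give the answer to the comparison. Compound Q passes over a barrier 5.0 kcal/mol lower than that of compound P.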